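`O=[c:4]1[o:2][n:7][c:6](-[c:5]2ccccc2Br)[o:8]1>>O=[C:4]=[O:2].Brc1cccc[c:5]1[N:7]=[C:6]=[O:8]`

`O=[c:4]1[o:2][n:7][c:6](-[c:5]2ccccc2C(F)F)[o:8]1>>O=[C:4]=[O:2].FC(F)c1cccc[c:5]1[N:7]=[C:6]=[O:8]`

Read from left to right, both reactions drawn here are of one class: each is a loss of carbon dioxide from a dioxazolone to an isocyanate (the Lossen type).

One change separates the two structures: the bromo member has a bromine atom on its benzene ring, and the difluoromethyl member has a difluoromethyl group at that same ring position. That position is ortho to C5, the benzene carbon attached to the heterocycle. The changed group therefore stands next to a reacting atom, and its own bonds are drawn alike on both sides of the arrow.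

Each reactant is an aryl-substituted heterocycle: a five-membered ring of two carbons, two oxygens and one nitrogen, with a carbonyl oxygen outside the ring on one of the carbons. Going round by labels: C4 carries that carbonyl oxygen and is bonded to O2 and O8; O2 is bonded to N7; N7 is double-bonded to C6; C6 is bonded to O8 and holds the aryl group through C5.

Both reactions change the same bonds. C5-N7 forms, putting the aryl group on nitrogen. C5-C6 breaks, N7-O2 breaks and C4-O8 breaks, and the ring is gone. C6-O8 rises to a double bond, and O2-C4 rises to a double bond.

Two products in each case. C4 leaves with O2 and the carbonyl oxygen as carbon dioxide, the same molecule from both members. The other product is the aryl isocyanate, with C6 between N7 and O8 and the changed group still ortho to C5.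

No lower barrier is named where the two lie within 1.0 kcal/mol; either member's barrier starts from the reactant at its lowest located minimum; the kind of energy and the medium stay the same throughout: electronic energy, in the gas phase; each structure is the one optimised at B3LYP-D3(BJ)/def2-SVP, whatever the level of its energy.

The barriers at B3LYP-D3(BJ)/def2-SVP are 38.8 kcal/mol for the bromo member and 40.1 kcal/mol for the difluoromethyl member; the bromo member's is the lower by 1.3 kcal/mol.

For the bromo member the barrier at B3LYP-D3(BJ)/def2-TZVP is 34.2 kcal/mol, for the difluoromethyl member it is 36.1 kcal/mol; between the two lies a gap of 1.9 kcal/mol, the bromo member being the lower.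

The barriers move by -4.6 kcal/mol for the bromo member and by -4.0 kcal/mol for the difluoromethyl member between B3LYP-D3(BJ)/def2-SVP and B3LYP-D3(BJ)/def2-TZVP; the gap between the two, counted as the difluoromethyl member's barrier less the bromo member's, changes from +1.3 kcal/mol to +1.9 kcal/mol, by 0.6 kcal/mol.

For the 269 pairs counted in this class, which 190 reactions make up, 4.1 kcal/mol is the median size of a barrier's move and 0.1 kcal/mol that of a gap's; eight of ten gaps move by 0.3 kcal/mol or less; counted over the 63 pairs whose gap is called at B3LYP-D3(BJ)/def2-SVP: the same order at B3LYP-D3(BJ)/def2-TZVP in 49, the other order in none, too close to call in 14; the count takes in this pair too.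

Where a further pair of the class comes in, what the gap is at B3LYP-D3(BJ)/def2-SVP serves as the estimate at B3LYP-D3(BJ)/def2-TZVP, and eight of ten stay within 0.3 kcal/mol of that; against a gap's 0.1 kcal/mol, a barrier's own median move is 4.1 kcal/mol: twice as much or more; none of these numbers says how accurate either level is.

With 0.6 kcal/mol, the move of this pair's gap lies beyond the allowance of 0.3 kcal/mol; and the order stands: the lower barrier is the bromo member's at B3LYP-D3(BJ)/def2-SVP and at B3LYP-D3(BJ)/def2-TZVP.

How often such an estimate holds was counted on some computed cases of the class; for further cases it may hold less often.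

B3LYP-D3(BJ)/def2-TZVP puts the barriers too low: on the same geometries ωB97M-V/def2-TZVP gives 41.2 kcal/mol for the bromo member and 43.0 kcal/mol for the difluoromethyl member.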